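`C[C:9](C)=[S+:8][O-:1].CC(C)(C)[C:7]#[CH:3]`

What sits on the reacting atoms, as drawn? Two methyl groups sit on C9 of the sulfine `C[C:9](C)=[S+:8][O-:1]`, and a tert-butyl group sits on C7 of the alkyne `CC(C)(C)[C:7]#[CH:3]`, while the other alkyne carbon, C3, carries one hydrogen. The product side is a single molecule, `CC(C)(C)[C:7]1=[CH:3][C:9](C)(C)[S:8][O:1]1`. The step drawn here, read from left to right, is a 1,3-dipolar cycloaddition of a sulfine (a thiocarbonyl oxide) to an alkyne. Take the left side atom by atom. In the sulfine, C9 carries a double bond to S8, S8 bears a formal positive charge, and O1, bonded to S8, bears a formal negative charge. The alkyne is terminal, with its triple bond between C3 and C7. What is new on the product side? C9-C3 forms, joining the carbon of the sulfine to the hydrogen-bearing end of the alkyne, and O1-C7 forms, joining the oxygen to the carbon with the tert-butyl group. What is gone? C9-S8 drops to a single bond, and C3-C7 drops to a double bond, which stands inside the new ring. That ring has five atoms: C9, S8, O1, C7 and C3. You will find no formal charges on the product. A reaction energy is the difference between the separate, relaxed molecules of the two sides; all energies are electronic energies in the gas phase; one set of geometries, optimised at B3LYP-D3(BJ)/def2-SVP, serves both levels. This step's reaction energy is -61.2 kcal/mol at B3LYP-D3(BJ)/def2-SVP and -49.7 kcal/mol at ωB97M-V/def2-TZVP: a shift of +11.5 kcal/mol. Among the 679 steps counted for this class, the shift has a median of +11.6 kcal/mol, eight of ten from +9.0 kcal/mol to +13.7 kcal/mol; this step, one of those counted, lies inside that span. For a further step of this class, add 11.6 kcal/mol to the value at B3LYP-D3(BJ)/def2-SVP, and the result estimates its reaction energy at ωB97M-V/def2-TZVP, allowing 2.6 kcal/mol, that span's farthest reach from its median; the margin is on the shift between the two levels alone, not on how accurate either level is. Applied to this step, the rule turns -61.2 kcal/mol into -49.6 kcal/mol (plus 11.6 kcal/mol); the calculation at ωB97M-V/def2-TZVP has -49.7 kcal/mol, a gap of 0.1 kcal/mol, inside the margin.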